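Look at the drawing with me: `COC(=O)C[N+:2](=[CH2:4])[O-:1].CN(C)[CH:9]=[CH2:5]>>COC(=O)C[N:2]1[CH2:4][CH2:5][C@H:9](N(C)C)[O:1]1`. What sits on the reacting atoms? In the partner on the left, N2 bears a formal plus charge and O1 a formal minus. N2 also carries the methylene end C4 and a methylene arm that leads to the methyl ester group. In the partner on the right, C9 carries the dimethylamino group, and its neighbour C5 is a bare methylene end.

Which bonds must change? C4-C5 forms and O1-C9 forms. C4-N2 drops to a single bond, and C5-C9 drops to a single bond. The drawn product has a ring of five atoms, with O1 still bonded to N2.

The step drawn here, read from left to right, is a 1,3-dipolar cycloaddition of a nitrone to an alkene.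

What might you forecast from this alone? From the structures one would expect the dimethylamino group on C9 to pull the barrier below that of a plain alkene. Some cost from that same group should still keep the barrier above the most favourable case. For the overall energy, the forecaster reasoned that two pi bonds would give way to two single bonds in a ring of five atoms. It thought the lost conjugation at the dimethylamino group and the weak nitrogen-oxygen bond should temper the energy released. The step should still run downhill.

Before any number, fix the convention: unless the sentence names something else, read every energy as electronic energy at ωB97M-V/def2-TZVP on geometries from B3LYP-D3(BJ)/def2-SVP in the gas phase and every barrier as measured from the separated molecules. So how high is the barrier? The calculation gives a barrier that comes to 10.3 kcal/mol in electronic energy above the separated molecules at ωB97M-V/def2-TZVP//B3LYP-D3(BJ)/def2-SVP in the gas phase. The blind forecast of 12.0 kcal/mol for the barrier in electronic energy above the separated molecules at ωB97M-V/def2-TZVP//B3LYP-D3(BJ)/def2-SVP in the gas phase proved 1.7 kcal/mol too high, which counts as a hit.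

Where does the count start? The two partners also form a complex at the reactant end of the path, and that minimum is a second starting point. The same saddle point carries a barrier that comes to 15.8 kcal/mol in electronic energy above the complex of the two partners at ωB97M-V/def2-TZVP//B3LYP-D3(BJ)/def2-SVP in the gas phase.

Turn now to the level of the geometries. Counted from the complex of the two partners the barrier in electronic energy at B3LYP-D3(BJ)/def2-SVP in the gas phase is 8.1 kcal/mol higher than counted from the separated molecules. The depth of the complex is no sharp number here: in a double-zeta basis close partners borrow each other's basis functions, and that lowers both the complex and the transition state by a few kcal/mol against the separated molecules.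

Now keep the structures and change the method. What does each level say? Level after level on the same structures (the saddle point and the minima on both sides, from B3LYP-D3(BJ)/def2-SVP), the barrier in electronic energy above the separated molecules in the gas phase reads 3.2 kcal/mol at B3LYP-D3(BJ)/def2-SVP, 8.0 kcal/mol at B3LYP-D3(BJ)/def2-TZVP, 6.5 kcal/mol at PBE0-D3(BJ)/def2-TZVP, 10.6 kcal/mol at ωB97X-D/def2-TZVP and 10.3 kcal/mol at ωB97M-V/def2-TZVP. Take the shifts one at a time. Going from B3LYP-D3(BJ)/def2-SVP to B3LYP-D3(BJ)/def2-TZVP//B3LYP-D3(BJ)/def2-SVP, in electronic energy in the gas phase, raises the barrier, counted from the separated molecules, by 4.8 kcal/mol. Next, going from B3LYP-D3(BJ)/def2-SVP to PBE0-D3(BJ)/def2-TZVP//B3LYP-D3(BJ)/def2-SVP, in electronic energy in the gas phase, raises the barrier, counted from the separated molecules, by 3.3 kcal/mol. Finally, going from B3LYP-D3(BJ)/def2-SVP to ωB97X-D/def2-TZVP//B3LYP-D3(BJ)/def2-SVP, in electronic energy in the gas phase, raises the barrier, counted from the separated molecules, by 7.4 kcal/mol.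

Where does the step lead? The path shows a reaction energy that comes to -23.0 kcal/mol in electronic energy between the minima at the two ends of the path at B3LYP-D3(BJ)/def2-SVP in the gas phase. The same path carries a reaction energy that comes to -29.9 kcal/mol in electronic energy between the minima at the two ends of the path at ωB97M-V/def2-TZVP//B3LYP-D3(BJ)/def2-SVP in the gas phase. The two sides show a reaction energy that comes to -36.2 kcal/mol in electronic energy between the separate, relaxed molecules of the two sides at ωB97M-V/def2-TZVP//B3LYP-D3(BJ)/def2-SVP in the gas phase. The blind forecast of -25.0 kcal/mol for the reaction energy in electronic energy between the separate, relaxed molecules of the two sides at ωB97M-V/def2-TZVP//B3LYP-D3(BJ)/def2-SVP in the gas phase proved 11.2 kcal/mol too high. This step's numbers are for its endo transition state.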